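Note to self, start with who sits on the reacting atoms as drawn: `C[N+:1](C)([O-:8])[CH2:5]/[CH:4]=[CH:9]/C(F)(F)F>>C[N:1](C)[O:8][C@@H:9](C(F)(F)F)[CH:4]=[CH2:5]`. As drawn, from left to right, this step is a [2,3]-Meisenheimer rearrangement of an allylic amine oxide. N1 carries two methyl groups, the oxygen O8 and the methylene carbon C5; it has the formal plus charge, and O8, with no other neighbour, has the formal minus charge. C5 holds two hydrogens and links N1 to C4. C4 has one hydrogen and a double bond to C9, drawn trans. C9 has one hydrogen as well, plus the trifluoromethyl group. The three carbons C5, C4 and C9 make up the allyl unit between the nitrogen and the trifluoromethyl group. Now across the arrow. C5-N1 breaks, which leaves N1 neutral, with its two methyl groups and O8 as its neighbours. C9-O8 forms. C9-C4 drops to a single bond, and C4-C5 rises to a double bond. C9 is now a stereocentre, bearing O8, the trifluoromethyl group, one hydrogen and the new vinyl group, whose terminal methylene is C5. The geometries come from B3LYP-D3(BJ)/def2-SVP; the barriers, electronic energies in the gas phase, count from the reactant at its lowest located minimum. 10.4 kcal/mol at B3LYP/def2-SVP, 9.8 kcal/mol at B3LYP-D3(BJ)/def2-SVP: this step's barrier moves by -0.6 kcal/mol between the two. The moves of 91 steps computed alike in its class have the median -0.5 kcal/mol; the middle eight tenths reach from -1.2 kcal/mol to +0.2 kcal/mol: this step lies inside that span. In the median the class hardly moves, by -0.5 kcal/mol: what matters is the allowance; for a next step computed alike, put the B3LYP-D3(BJ)/def2-SVP barrier at the B3LYP/def2-SVP barrier plus the class's median, allowance 0.7 kcal/mol: the sum lay that near in eight of ten or more of the steps counted. Taken as it is, this step's barrier at B3LYP/def2-SVP misses the one at B3LYP-D3(BJ)/def2-SVP by 0.6 kcal/mol; adding the median gives 9.9 kcal/mol and leaves 0.1 kcal/mol: within the allowance. This step is not among the 91 steps counted. B3LYP-D3(BJ)/def2-SVP puts this step's barrier too low: on the same geometries ωB97M-V/def2-TZVP gives 20.3 kcal/mol.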